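Trace the step `COC(=O)[C:7]#[N+:9][S-:1].CCO[C:5]1=[CH:3]CCC1>>CCO[C@:5]12CCC[C@H:3]1[C:7](C(=O)OC)=[N:9][S:1]2` along its path from the reactant end to the product end, and state how high its barrier stands and how its bonds change.

The reactant end of the path holds the two partners, `COC(=O)[C:7]#[N+:9][S-:1]` and `CCO[C:5]1=[CH:3]CCC1`, with every bond as drawn on the left. As drawn, from left to right, this step is a 1,3-dipolar cycloaddition of a nitrile sulfide to an alkene. In the sulfur-bearing partner, a chain runs from the ester group through C7 and N9 to S1. N9 carries a formal positive charge and S1 a formal negative charge. C7 and N9 are drawn with a triple bond. The other partner is a five-membered carbon ring with an ethoxy group. That ethoxy group stands on C5, and C5 is joined to C3 by a double bond.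

The right side of the arrow shows what has to happen. Two bonds form, C7-C3 and S1-C5, and a new ring closes through C3, C5, S1, N9 and C7. C3-C5 drops to a single bond. C7-N9 is drawn as a double bond on the right, and neither N9 nor S1 carries a formal charge there. In the drawn product, C5 carries S1, the oxygen of the ethoxy group, C3 and a ring methylene. C3 carries C7, C5, a hydrogen and a ring methylene. The ester group stays on C7.

The quantities to watch are the lengths and bond orders of C7-C3 and S1-C5, and by bond order is meant the Wiberg bond order in the IAO basis, by charge the IAO charge. For the energies, barriers are counted from the complex of the two partners; unless something else is named they are given in electronic energy, in the gas phase, at B3LYP-D3(BJ)/def2-SVP.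

Look at C7 and C3, and at S1 and C5: 2% into the stretch of the path in which the bonds change, the electronic energy at B3LYP-D3(BJ)/def2-SVP in the gas phase stands at 7.5 kcal/mol above the complex of the two partners; C7-C3 is 2.54 Å long (bond order 0.08), S1-C5 is 3.42 Å long (0.03).

Where does the transition state lie? The transition state comes at 20% of the stretch of the path in which the bonds change.

How high does the transition state stand? The calculation gives a barrier of 10.1 kcal/mol in electronic energy above the complex of the two partners at B3LYP-D3(BJ)/def2-SVP in the gas phase. Beside it stands a barrier of 13.6 kcal/mol in electronic energy above the complex of the two partners at ωB97M-V/def2-TZVP//B3LYP-D3(BJ)/def2-SVP in the gas phase.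

How far have the bond changes come at the transition state? Judged by how far the bond changes have come at the transition state, 22% on average (under 40% early, over 60% late), the transition state is early; the per cent of the stretch says where it lies on the way, which is another measure.

Which of the two new bonds has come further at the transition state? C7-C3 is further along than S1-C5 at the transition state.

Do C7-C3 and S1-C5 change together or one after the other? Along the path S1-C5 lags behind C7-C3. In the calculation, C7-C3 reaches half of its change at 29% of the stretch of the path in which the bonds change, and S1-C5 reaches half of its change at 56% of that stretch. The path has a single stage.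

Now the pair to look at is S1 and C5: 74% into the stretch of the path in which the bonds change, the electronic energy at B3LYP-D3(BJ)/def2-SVP in the gas phase stands at 18.8 kcal/mol below the complex of the two partners; C7-C3 is 1.53 Å long (bond order 0.95), S1-C5 is 2.49 Å long (0.59).

At 74% of that stretch the path is not yet at its end: the energy there lies 19.1 kcal/mol above the minimum at the product end of the path. The step has a reaction energy of -37.9 kcal/mol in electronic energy between the minima at the two ends of the path at B3LYP-D3(BJ)/def2-SVP in the gas phase. For steps of this kind the more reliable ωB97M-V/def2-TZVP puts the reaction energy about 10 kcal/mol lower than B3LYP-D3(BJ)/def2-SVP does, which would make it about -48 kcal/mol for this step.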